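As drawn, the diene `Cl/[CH:8]=[CH:1]/[CH:2]=[CH2:6]` carries a chlorine atom on C8, one terminus of its four-carbon chain, while the other terminus, C6, is an unsubstituted methylene end. Its partner `C/[CH:7]=[CH:3]/C#N` has a methyl group on C7 and a cyano group on C3. The product `C[C@@H:7]1[C@@H:8](Cl)[CH:1]=[CH:2][CH2:6][C@H:3]1C#N` is a six-membered carbocycle. Two bonds form, C6-C3 and C8-C7. C6-C2, C1-C8 and C3-C7 each drop to a single bond, and C2-C1 rises to a double bond. The chlorine-bearing carbon is thus joined to the methyl-bearing carbon, and the methylene end to the carbon that holds the cyano group.

At the saddle point the reacting atoms form a ring of six atoms, and the arrangement is endo. The saddle point and the minima on both sides were optimised at B3LYP-D3(BJ)/def2-SVP; each further level enters as a single point on those geometries.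

Two questions remain open for a reader who meets a barrier for this step in a paper. By how much does the number differ when one of the other levels is applied to the same set of geometries, and in which direction? A convention is needed before any energy is quoted: what follows is electronic energy at B3LYP-D3(BJ)/def2-SVP in the gas phase wherever nothing else is named, with each barrier counted from the separated molecules.

The shifts come before the barriers. Keeping to the same family of levels, set against B3LYP-D3(BJ)/def2-SVP, B3LYP/def2-SVP//B3LYP-D3(BJ)/def2-SVP raises the barrier, counted from the separated molecules, by 11.1 kcal/mol, both in electronic energy in the gas phase. For the remaining level, set against B3LYP-D3(BJ)/def2-SVP, PBE0-D3(BJ)/def2-SVP//B3LYP-D3(BJ)/def2-SVP lowers the barrier, counted from the separated molecules, by 1.6 kcal/mol, both in electronic energy in the gas phase.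

As for the barriers themselves, on the geometries optimised at B3LYP-D3(BJ)/def2-SVP, the saddle point's and those of the minima on both sides, the barrier in electronic energy above the separated molecules in the gas phase comes to 15.2 kcal/mol at B3LYP-D3(BJ)/def2-SVP, 26.3 kcal/mol at B3LYP/def2-SVP and 13.6 kcal/mol at PBE0-D3(BJ)/def2-SVP.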